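I begin at the reactant end of the path, and I read what is drawn. The step as drawn is `FC(F)[C:2]#[N+:8][S-:1].CC(=O)O[C:3]1=[CH:9]CCC1>>CC(=O)O[C@@:3]12CCC[C@@H:9]1[S:1][N:8]=[C:2]2C(F)F`. The step drawn here, read from left to right, is a 1,3-dipolar cycloaddition of a nitrile sulfide to an alkene.

I take the left partner, `FC(F)[C:2]#[N+:8][S-:1]`. It holds three atoms in a row: C2, N8, S1. C2 carries the difluoromethyl group. C2 is drawn with a triple bond to N8. N8 carries the formal positive charge. S1 carries the formal negative charge.

Then I take the right partner, `CC(=O)O[C:3]1=[CH:9]CCC1`. This molecule is built on a five-membered ring. The double bond of the ring joins C3 and C9. C3 carries the acetoxy group through its oxygen. C9 carries one hydrogen. The other three ring atoms are methylene groups, and I leave them alone.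

Now the right side of the arrow, `CC(=O)O[C@@:3]12CCC[C@@H:9]1[S:1][N:8]=[C:2]2C(F)F`. I count what is new. C2 is now bonded to C3. S1 is now bonded to C9. So two bonds form: C2-C3 and S1-C9. The molecule on the right has two five-membered rings that share one bond. C3 keeps the acetoxy group and C9 keeps its hydrogen. C2 keeps the difluoromethyl group. N8 still stands between S1 and C2. C3-C9 drops to a single bond. C2-N8 is drawn triple on the left and double on the right. The formal charges are gone on this side.

That is the reading of the structures. Now I need the calculation. The level is B3LYP-D3(BJ)/def2-SVP in the gas phase and the energies are given in electronic energy, unless something else is named; a barrier is counted from the complex of the two partners. The charges are IAO charges and the bond orders are of Wiberg's kind, in the IAO basis. The path has a single stage.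

The atoms to watch are C2 and C3, and S1 and C9. 3% into the stretch of the path in which the bonds change, the electronic energy at B3LYP-D3(BJ)/def2-SVP in the gas phase stands at 6.9 kcal/mol above the complex of the two partners; C2-C3 is 2.63 Å long (bond order 0.06), S1-C9 is 2.98 Å long (0.06).

Where does the transition state lie? The transition state lies at 28% of the stretch of the path in which the bonds change. Judged by how far the bond changes have come, the transition state is early.

How high does the saddle point stand? The calculation gives it a barrier of 10.9 kcal/mol in electronic energy above the complex of the two partners at B3LYP-D3(BJ)/def2-SVP in the gas phase. Beside it stands a barrier of 13.8 kcal/mol in electronic energy above the complex of the two partners at ωB97M-V/def2-TZVP//B3LYP-D3(BJ)/def2-SVP in the gas phase.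

Past the saddle point I look at C2-C3 and S1-C9 again. 76% into the stretch of the path in which the bonds change, the electronic energy at B3LYP-D3(BJ)/def2-SVP in the gas phase stands at 16.8 kcal/mol below the complex of the two partners; C2-C3 is 1.66 Å long (bond order 0.87), S1-C9 is 2.43 Å long (0.76). The point at 76% of that stretch is not the path's end: its energy stands 29.0 kcal/mol above the minimum at the product end of the path. The step has a -45.8 kcal/mol reaction energy in electronic energy between the minima at the two ends of the path at B3LYP-D3(BJ)/def2-SVP in the gas phase. For steps of this kind the more reliable ωB97M-V/def2-TZVP puts the reaction energy about 10 kcal/mol lower than B3LYP-D3(BJ)/def2-SVP does, which would make it about -56 kcal/mol for this step.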